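`CC[C:9]#[N+:7][O-:5].C[C:1]#[CH:6]`

Both reactions start from the same molecule, `CC[C:9]#[N+:7][O-:5]`, and both join it to a terminal alkyne through the same two new bonds, C9-C6 and O5-C1, closing a five-membered ring in the product. The methyl member is drawn in full as `CC[C:9]#[N+:7][O-:5].C[C:1]#[CH:6]>>CC[c:9]1[n:7][o:5][c:1](C)[cH:6]1`. The methoxymethyl member replaces `[CH:6]#[C:1]C` with `[CH:6]#[C:1]COC`, and the group that the alkyne carries into the ring is the one difference between the two drawings. That group stands on C1, an atom that gains a bond in this step: O5-C1 forms there. The other new bond, C9-C6, forms at C6, the neighbouring carbon, which carries a hydrogen. The change sits directly on one reacting carbon and next to the other.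

Three questions arise from the drawings. What happens to the barrier when the group is exchanged? At the transition state, does anything differ at C1, at C6, or at both? And does the exchange reach the end of the step?

What follows is electronic energy at ωB97M-V/def2-TZVP on geometries from B3LYP-D3(BJ)/def2-SVP in the gas phase, with each barrier counted from the separated molecules, wherever nothing else is named. In the calculation, from the methyl member to the methoxymethyl member the barrier in electronic energy above the separated molecules at ωB97M-V/def2-TZVP//B3LYP-D3(BJ)/def2-SVP in the gas phase goes down by 1.9 kcal/mol, from 14.8 kcal/mol to 12.9 kcal/mol.

With the barriers in hand, the two transition states can be read side by side, atom by atom. Bond orders are Wiberg bond orders in the IAO basis and charges are IAO charges, at B3LYP-D3(BJ)/def2-SVP. The inquiry begins at C1, the carbon that bears the group, and with the bond that forms there. In the optimised structures, O5-C1 at the transition state of the methyl member, 2.43 Å, is longer than that bond at the transition state of the methoxymethyl member, 2.39 Å. The charge at that carbon is the next point of contrast: the charge on C1 at the transition state of the methyl member, 0.02 e, is more positive than that at the transition state of the methoxymethyl member, -0.01 e.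

The neighbouring carbon raises the question of C9-C6. The methyl member shows lengths of 2.20 Å for C9-C6 and 2.43 Å for O5-C1 at the transition state of the methyl member, and the methoxymethyl member shows lengths of 2.20 Å for C9-C6 and 2.39 Å for O5-C1 at the transition state of the methoxymethyl member. Across the rest of the reacting atoms, the two members are about the same in the C9-C6 distance, the charge on C9, the charge on O5 and the charge on C6, all at the transition state. As for the position along the path, the transition state is early in both members.

The products close the account of the step itself: the reaction energy in electronic energy between the separate, relaxed molecules of the two sides at ωB97M-V/def2-TZVP//B3LYP-D3(BJ)/def2-SVP in the gas phase for the methyl member, -84.7 kcal/mol, and that for the methoxymethyl member, -85.4 kcal/mol, are about the same. One comparison of barriers remains: the barrier in electronic energy above the separated molecules at B3LYP-D3(BJ)/def2-SVP in the gas phase for the methyl member, 10.7 kcal/mol, is higher than that for the methoxymethyl member, 8.7 kcal/mol.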